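Take the bonds to be made and broken in `C#[C:1][C:5](=[O:4])[NH:9]C>>C#[C:1][O+:4]=[C-:5][NH:9]C`: O4-C1 has to form, C5-C1 has to break. What changes in this step is this: a carbon-oxygen bond forms and a carbon-carbon bond breaks; the class of this step holds steps that start from one molecule, taken from two public data sets and computed anew, that share one pattern of such changes with it. Membership goes by the changing bonds and by which of them share an atom, not by what else the molecule bears; the largest member has 9 non-hydrogen atoms. What do you see at the reacting atoms when you start on the left? The reactant is an amide. C5 is its carbonyl carbon, with O4 joined by a double bond, N9 by a single bond and C1 by a single bond. And C1, what is that? It is the inner carbon of an ethynyl group, a triple bond to a terminal carbon that bears one hydrogen. N9 bears one hydrogen and a methyl group. Where does the ethynyl group end up? You find it on O4. What is new on the right? O4 now bears two carbons, C1 and C5, and is drawn with a formal positive charge; C5 bears two neighbours, O4 and N9, and is drawn with a formal negative charge. What do you find at the saddle point between the two ends? There C1, C5 and O4 form a ring of three atoms, and N9 lies outside it. The geometries come from B3LYP-D3(BJ)/def2-SVP; the barriers, electronic energies in the gas phase, count from the minimum at the reactant end of the path. At B3LYP/def2-SVP this step's barrier is 93.5 kcal/mol, at B3LYP-D3(BJ)/def2-SVP 93.9 kcal/mol: a move by +0.4 kcal/mol. For that change the class's median is +0.4 kcal/mol over 46 steps computed alike; eight of ten lie between -0.1 kcal/mol and +0.8 kcal/mol; this step lies inside that span. A small median move, +0.4 kcal/mol: the allowance is what to mind; what carries over to a next step computed alike is the barrier at B3LYP/def2-SVP plus the class's median, with an allowance of 0.5 kcal/mol, as an estimate of the barrier at B3LYP-D3(BJ)/def2-SVP: in the class itself that held for eight of ten or more of the steps. On this step itself the barrier at B3LYP/def2-SVP lies 0.4 kcal/mol from the one at B3LYP-D3(BJ)/def2-SVP; the median added brings it to 93.9 kcal/mol, 0.0 kcal/mol away: within the allowance. This step is itself among the 46 steps counted.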